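`O=[S@:7](c1ccccc1)[O:4][CH2:9][C:8](c1ccoc1)=[CH2:1]`

A phenyl ring and an oxo oxygen sit on S7, and a furan ring sits on the alkene carbon C8, bonded through a ring carbon with one atom between it and the furan oxygen, in this step: `O=[S@:7](c1ccccc1)[O:4][CH2:9][C:8](c1ccoc1)=[CH2:1]>>O=[S:7](c1ccccc1)([CH2:1][C:8](c1ccoc1)=[CH2:9])=[O:4]`. As drawn, from left to right, this step is a [2,3] rearrangement of an allyl sulfinate to an allyl sulfone.

The reactant, `[CH2:1]=[C:8]([CH2:9][O:4][S@:7](=O)c1ccccc1)c1ccoc1`, is a sulfinate ester. S7 carries three groups, the phenyl ring, the oxo oxygen and O4, and it bears a stereo mark as drawn. O4 links S7 to the methylene carbon C9, and C9 is bonded to C8. C8 is the middle carbon of the allyl unit, with the furan ring as its substituent and a double bond to the terminal methylene carbon C1. C1 and C9 each carry two hydrogens and no other substituent. The product, `[CH2:9]=[C:8]([CH2:1][S:7](=O)(=[O:4])c1ccccc1)c1ccoc1`, is a sulfone: S7 carries the phenyl ring, two oxo oxygens, one of them O4, and the methylene carbon C1, and it bears no stereo mark. C1-S7 forms and C9-O4 breaks. O4-S7 rises to a double bond. C1-C8 drops to a single bond, and C8-C9 rises to a double bond. In the product, C9 is the terminal methylene carbon of the alkene. At the saddle point the reacting atoms S7, O4, C9, C8 and C1 form a ring of five atoms.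

No structure was relaxed in a solvent model: each such model acts on the gas-phase geometries as they are; the zero of every barrier is the reactant at its lowest located minimum; the barriers told here are electronic energies, all at B3LYP-D3(BJ)/def2-SVP. This step's barrier is 35.1 kcal/mol in a conductor-like polarizable continuum model of acetonitrile and 35.6 kcal/mol in the SMD (solvation model based on density) continuum model of acetonitrile, and the shift is +0.5 kcal/mol. In the class as counted, 98 steps, the median shift of the barrier is +0.5 kcal/mol; eight of ten lie between +0.3 kcal/mol and +0.9 kcal/mol; this step is not one of the counted; it lies within that span. Where a further step of this class comes in, the estimate of the barrier in the SMD model of acetonitrile is the value in the conductor-like model of acetonitrile plus 0.5 kcal/mol; the margin on that is 0.4 kcal/mol, the span's greatest distance from the median; that margin is on the change of model alone; with 0.4 kcal/mol of margin on 0.5 kcal/mol, eight cases of ten share the sign of the shift, while its size runs from +0.3 kcal/mol to +0.9 kcal/mol: which way is settled, how far is not. For the step at hand, 35.1 kcal/mol plus 0.5 kcal/mol gives 35.6 kcal/mol, the very value computed in the SMD model of acetonitrile, to the tenth; without the 0.5 kcal/mol of the rule the gap is 0.5 kcal/mol.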